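Before you think about energy, look at what sits where. Take `C[CH:7]=[N+:6]=[N-:4]`: C7 carries a methyl group and a hydrogen, and it is joined to N6, which is joined to the end nitrogen N4. Now take `C/[CH:5]=[CH:3]/[N+](=O)[O-]`: C3 carries the nitro group, C5 carries a methyl group, and the two share a double bond. What must happen to reach `C[C@H:7]1[N:6]=[N:4][C@@H:3]([N+](=O)[O-])[C@@H:5]1C`? C7-C5 and N4-C3 form, and a ring of five atoms closes. C7-N6 drops to a single bond, and so does C5-C3. The step drawn here, read from left to right, is a 1,3-dipolar cycloaddition of a diazo compound to an alkene.

How high should the barrier be? The forecaster reasoned that the nitro group would lower the vacant orbital of the alkene. It thought that the methyl group on C7 would make the dipole fairly electron-rich, so the orbital gap should be small and the barrier should stay down. It also expected the methyl group on C5 to make that end of the alkene somewhat more electron-rich, which should work against the addition. And the energy released? The forecaster argued that two pi bonds would be traded for two new sigma bonds. It expected a strongly exothermic step, and it thought that the lost conjugation with the nitro group would take back a little.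

Now you can turn to the calculation. The level is ωB97M-V/def2-TZVP//B3LYP-D3(BJ)/def2-SVP in the gas phase, the energies are given in electronic energy and a barrier is counted from the separated molecules, unless something else is named. The climb comes out as a barrier of 6.9 kcal/mol above the separated molecules, in electronic energy at ωB97M-V/def2-TZVP//B3LYP-D3(BJ)/def2-SVP in the gas phase. The blind forecast of 13.0 kcal/mol for the barrier in electronic energy above the separated molecules at ωB97M-V/def2-TZVP//B3LYP-D3(BJ)/def2-SVP in the gas phase proved 6.1 kcal/mol too high.

Does that figure depend on the method? Keep the geometries and change the functional or the basis set: one set of structures, the saddle point and the minima on both sides as optimised at B3LYP-D3(BJ)/def2-SVP, gives a barrier in electronic energy above the separated molecules in the gas phase of 3.4 kcal/mol at B3LYP-D3(BJ)/def2-SVP, 5.9 kcal/mol at B3LYP-D3(BJ)/def2-TZVP, 2.6 kcal/mol at PBE0-D3(BJ)/def2-SVP and 6.9 kcal/mol at ωB97M-V/def2-TZVP. Take the shifts one at a time: in electronic energy in the gas phase, the change from B3LYP-D3(BJ)/def2-SVP to B3LYP-D3(BJ)/def2-TZVP//B3LYP-D3(BJ)/def2-SVP raises the barrier, counted from the separated molecules, by 2.5 kcal/mol. Next, in electronic energy in the gas phase, the change from B3LYP-D3(BJ)/def2-SVP to PBE0-D3(BJ)/def2-SVP//B3LYP-D3(BJ)/def2-SVP moves the barrier, counted from the separated molecules, by 0.8 kcal/mol: the two values count as about the same.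

And what does a continuum medium do? The barrier, counted from the separated molecules, falls by 1.3 kcal/mol on the way from the gas phase into a conductor-like polarizable continuum model of acetonitrile, at B3LYP-D3(BJ)/def2-SVP, in electronic energy. Alongside that, the barrier, counted from the separated molecules, falls by 1.2 kcal/mol on the way from the gas phase into the SMD (solvation model based on density) continuum model of acetonitrile, at B3LYP-D3(BJ)/def2-SVP, in electronic energy. Change the medium, and the barrier, counted from the separated molecules, moves by 0.5 kcal/mol on the way from the gas phase into a conductor-like polarizable continuum model of toluene, at B3LYP-D3(BJ)/def2-SVP, in electronic energy: the two values count as about the same. Change the model once more, and the barrier, counted from the separated molecules, moves by 0.0 kcal/mol on the way from the gas phase into the SMD (solvation model based on density) continuum model of toluene, at B3LYP-D3(BJ)/def2-SVP, in electronic energy: the two values count as about the same.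

Where does the step lead? The step shows a -33.6 kcal/mol reaction energy between the minima at the two ends of the path, in electronic energy at ωB97M-V/def2-TZVP//B3LYP-D3(BJ)/def2-SVP in the gas phase. The same step shows a -25.2 kcal/mol reaction energy between the minima at the two ends of the path, in electronic energy at B3LYP-D3(BJ)/def2-SVP in the gas phase. The two sides show a -38.3 kcal/mol reaction energy between the separate, relaxed molecules of the two sides, in electronic energy at ωB97M-V/def2-TZVP//B3LYP-D3(BJ)/def2-SVP in the gas phase. The blind forecast of -36.0 kcal/mol for the reaction energy in electronic energy between the separate, relaxed molecules of the two sides at ωB97M-V/def2-TZVP//B3LYP-D3(BJ)/def2-SVP in the gas phase proved 2.3 kcal/mol too high.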